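`[Pd+:3]<-1(<-[CH2:4]=[CH:1]1C(=O)OC)(<-[P:6](C)(C)C)(<-[P:5](C)(C)C)[c:2]1c(O)cc2CCN[C@H](c2c1)CCCC`

Start with what stays put on both sides of this step: the phosphines with their methyl groups on Pd3, the methyl ester on C1, the hydroxyl on the benzene ring beside C2, and the saturated ring fused to that benzene ring, with its nitrogen and, on the carbon next to that nitrogen, a butyl chain. Here is the whole step: `[Pd+:3]<-1(<-[CH2:4]=[CH:1]1C(=O)OC)(<-[P:6](C)(C)C)(<-[P:5](C)(C)C)[c:2]1c(O)cc2CCN[C@H](c2c1)CCCC>>[Pd+:3]1(<-[c:2]2([CH2:4][C@@H:1]1C(=O)OC)cc1c(CCN[C@H]1CCCC)cc2O)(<-[P:6](C)(C)C)<-[P:5](C)(C)C`. Arrows in the drawing mark atoms through which ligands lend electrons to the metal, and arrows from neighbouring carbons stand together for one side-on hold. Reading the left side, Pd3 holds the aryl carbon C2 and the alkene C1-C4, whose C4 is a bare terminal methylene and whose C1 carries the ester. In the starting complex Pd3 bears two trimethylphosphine ligands. The complex holds one positive charge in all, and no counterion was included. What happens here is an insertion of an alkene into a bond between cationic palladium and an aryl carbon. As drawn, C2-C4 forms, Pd3-C4 breaks and Pd3-C2 loosens. On the right side, Pd3 has a full bond to C1, and C4 links C1 to C2. The source of both geometries and energies is OrbMol v2 (a neural network potential). C1 also becomes a stereocentre on the right side.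

The forecaster had the structures, the type of step, the method and a remark on the start, and no number. The forecaster read the aryl as electron-rich, with its hydroxyl beside C2 and its alkyl-bearing ring, and took it to migrate readily to the electrophilic terminus C4, leaving palladium on C1 beside the ester. That sense of addition seemed the electronically preferred one for an electron-poor alkene. The forecaster judged that the hydroxyl and the ring added only modest crowding, and that the small phosphines kept the bulk down. Against that, the strongly donating phosphines, the cationic metal and its back-donation into the alkene seemed to hold the starting complex firmly enough for a moderate barrier. Trading a palladium-alkene hold and a carbon-carbon pi bond for a carbon-carbon sigma bond looked clearly downhill, though the contact left between the metal and C2, filling the vacant site, seemed weaker than a true chelate. It expected the saddle point to be early to middling, with the aryl bridged between the metal and C4 and its bond to Pd3 stretched only a little.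

Where does the saddle point sit along the new bond? C2-C4 measures 2.09 Å at the saddle point, against 2.57 Å before the step and 1.52 Å after the step. The guess for C2-C4 at the saddle point, 2.05 Å, turned out 0.04 Å too short. Next comes the metal side. Before the step Pd3-C2 is 2.06 Å, at the saddle point 2.13 Å. For Pd3-C2 at the transition state the guess, 2.13 Å, equals what was computed. Pd3-C4 passes from 2.40 Å through 2.39 Å at the transition state to 2.75 Å. Pd3-C1 moves from 2.16 Å at the saddle to 2.07 Å after the step. The alkene and the phosphines follow. Before the step C1-C4 is 1.36 Å, at the saddle point 1.41 Å, after the step 1.52 Å. Pd3-P6 goes from 2.41 Å before the step to 2.34 Å at the transition state and to 2.26 Å after the step. Pd3-P5 passes from 2.29 Å through 2.32 Å at the saddle point to 2.40 Å. The angle C2-Pd3-C1 is 103° before the step and 90° in the transition structure. On Pd3, C2 lies opposite P6 at the start and C1 opposite P5 at the end; forms with the ligands rearranged were not examined. C2 stays on Pd3 at the end in a looser hold, drawn as an arrow. The alkene starts in the plane of the other ligands, so no turn from an upright form is in the barrier.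

OrbMol v2 imitates ωB97M-V/def2-TZVPD, and a small network taught at that level on like steps corrected its electronic energies. Now the energies. Energies are gas-phase electronic energy, counted from the starting form. Forward, the step has to clear a 2.6 kcal/mol barrier. The barrier is that of a single starting conformer. For the barrier the guess was 15.0 kcal/mol, 12.4 kcal/mol too high. The step ends 22.9 kcal/mol below its start. The guess for the end minus the start, -12.0 kcal/mol, ended up 10.9 kcal/mol too high. The end form then sits behind a return barrier of 25.5 kcal/mol. In one direction, forward or back, the barrier lies near the method's error.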